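Let us put the two molecules on the board: `C/[N+:8]([O-:3])=[CH:6]/c1cccc(C(F)(F)F)c1` and `FC(F)[C:9]#[CH:4]`. In the nitrone, N8 sits between O3 and C6, and N8 bears a methyl group. C6 bears one hydrogen and a phenyl ring with a trifluoromethyl group in the meta position. In the alkyne, C4 is the terminal carbon with its hydrogen, while C9 bears the difluoromethyl group.

We have two reacting ends on each molecule, so there are two ways to pair them. On the path we call substituted carbon at carbon, C6 meets C9 and O3 meets C4: `C/[N+:8]([O-:3])=[CH:6]/c1cccc(C(F)(F)F)c1.FC(F)[C:9]#[CH:4]>>C[N:8]1[O:3][CH:4]=[C:9](C(F)F)[C@H:6]1c1cccc(C(F)(F)F)c1`. On the path we call substituted carbon at oxygen, C6 meets C4 and O3 meets C9: `C/[N+:8]([O-:3])=[CH:6]/c1cccc(C(F)(F)F)c1.FC(F)[C:9]#[CH:4]>>C[N:8]1[O:3][C:9](C(F)F)=[CH:4][C@@H:6]1c1cccc(C(F)(F)F)c1`. Each product is a five-membered ring with N8 and O3 bonded to one another and one carbon-carbon double bond. On both paths two new bonds form, C4-C9 drops from a triple to a double bond, and C6-N8 drops to a single bond. What differs is where the difluoromethyl group ends up: next to C6 on the substituted carbon at carbon path, next to O3 on the other.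

The forecaster reasoned that the difluoromethyl group would make the alkyne the electron-poor partner. It reasoned that the nitrone would stay the electron-rich partner despite the trifluoromethyl group. The forecaster thought that the filled orbital of the nitrone would have its largest lobe on O3. It thought that the empty orbital of the alkyne would have its largest lobe on C4. Matching those large lobes should join O3 to C4 and C6 to C9. The forecaster judged that the difluoromethyl group beside the aryl group on C6 would count against that pairing. It judged that this penalty would be outweighed by the electronic preference. The forecaster expected that the substituted carbon at carbon path would have the lower barrier by a small margin.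

One convention for the board: energies are given in electronic energy at ωB97M-V/def2-TZVP//B3LYP-D3(BJ)/def2-SVP in the gas phase and a barrier is counted from the separated molecules, unless something else is named. Concerning the two barriers, the blind forecast that the substituted carbon at carbon path would have the lower barrier holds: the barrier in electronic energy above the separated molecules at ωB97M-V/def2-TZVP//B3LYP-D3(BJ)/def2-SVP in the gas phase on the substituted carbon at oxygen path, 11.7 kcal/mol, is higher than that on the substituted carbon at carbon path, 10.4 kcal/mol. The blind forecast of 1.5 kcal/mol for the gap by which the substituted carbon at carbon path would lie below the other, both barriers taken in electronic energy above the separated molecules at ωB97M-V/def2-TZVP//B3LYP-D3(BJ)/def2-SVP in the gas phase, came out 0.2 kcal/mol too large, which counts as a hit.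

Now we look at the saddle points. Each path passes through a transition state in which the reacting atoms form a ring of five atoms. The optimised structure has lengths of 2.25 Å for C6-C9 and 2.00 Å for O3-C4 at the transition state of the substituted carbon at carbon path. Its rival has lengths of 2.19 Å for C6-C4 and 2.06 Å for O3-C9 at the transition state of the substituted carbon at oxygen path.

Setting the two paths side by side, the substituted carbon at carbon path is favoured over the substituted carbon at oxygen path, of the paths computed, and the barrier in electronic energy above the separated molecules at ωB97M-V/def2-TZVP//B3LYP-D3(BJ)/def2-SVP in the gas phase of the substituted carbon at oxygen path lies 1.3 kcal/mol above that of the substituted carbon at carbon path.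

We also fix a convention for bonds: bond orders are Wiberg bond orders in the IAO basis, at B3LYP-D3(BJ)/def2-SVP. How far along are the two paths at their saddle points? The transition state is early in both paths. Of the two forming bonds, at the transition state of the substituted carbon at carbon path, O3-C4 and C6-C9 are about equally far along. Comparing the paths, the two paths are about the same in the mean share of their change in bond order that the two forming bonds have made and the synchronicity, all at the transition state.

Turning to the two products, the reaction energy in electronic energy between the separate, relaxed molecules of the two sides at ωB97M-V/def2-TZVP//B3LYP-D3(BJ)/def2-SVP in the gas phase on the substituted carbon at carbon path, -52.2 kcal/mol, is lower than that on the substituted carbon at oxygen path, -49.6 kcal/mol. Finally, the barriers at the geometry's own level: the barrier in electronic energy above the separated molecules at B3LYP-D3(BJ)/def2-SVP in the gas phase on the substituted carbon at carbon path, 5.9 kcal/mol, is lower than that on the substituted carbon at oxygen path, 7.9 kcal/mol.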